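`C=[C:1]1[O:3][C:2](=O)[CH:5]1C`

The question: which bonds change as this four-membered ring comes apart, and how high is the barrier of the step? A methylene group sits on C1 through a double bond, a carbonyl oxygen on C2, and a methyl group and one hydrogen on C5, in the reaction `C=[C:1]1[O:3][C:2](=O)[CH:5]1C>>C=[C:1]=[CH:5]C.O=[C:2]=[O:3]`. A carbon-carbon bond breaks, a carbon-oxygen bond breaks, a carbon-carbon single bond becomes a double bond and a carbon-oxygen single bond becomes a double bond: this pattern the step shares with the other members of its class, steps that start from one molecule, all from two public data sets, all recomputed alike. The sorting looks at the changing bonds and at which of them share an atom, at nothing beyond in the molecule; the members hold up to 9 non-hydrogen atoms. The reactant `C=[C:1]1[O:3][C:2](=O)[CH:5]1C` is a single ring of three carbons and one oxygen. O3 stands between C1 and C2, and C5 links C2 back to C1. C2 is the carbonyl carbon of a cyclic ester with O3 as its ring oxygen, C1 is an alkene carbon bearing O3, and C5 is the one saturated ring carbon. Two ring bonds that share no atom are lost: C5-C2 breaks and C1-O3 breaks. The two ring bonds left between them each gain an order: C5-C1 rises to a double bond and C2-O3 rises to a double bond. One molecule becomes two. The allene `C=[C:1]=[CH:5]C` is new, with C1 now bearing two double bonds, and so is carbon dioxide `O=[C:2]=[O:3]`, with C2 now bearing two oxygens and no other carbon. Both barriers are electronic energies in the gas phase, counted from the minimum at the reactant end of the path, on geometries from B3LYP-D3(BJ)/def2-SVP. This step's barrier is 48.6 kcal/mol at B3LYP/def2-SVP and 48.0 kcal/mol at B3LYP-D3(BJ)/def2-SVP: it moves by -0.6 kcal/mol. Among the 99 steps of its class computed alike the median move is -0.5 kcal/mol; between -0.8 kcal/mol and -0.2 kcal/mol lie eight of ten: this step lies inside that span. The barrier at B3LYP-D3(BJ)/def2-SVP of a next step computed alike is estimated by its barrier at B3LYP/def2-SVP with the class's median added, give or take 0.3 kcal/mol: the sum lay that near in eight of ten or more of the steps counted. If nothing is added, this step's barrier at B3LYP/def2-SVP is 0.6 kcal/mol off the one at B3LYP-D3(BJ)/def2-SVP; with the median added the sum reads 48.1 kcal/mol and misses by 0.1 kcal/mol: within the allowance. The 99 steps counted include this step.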